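`C=[C:8]1[CH-:2][N@@+:7]1(C)N`

Which bonds have to be made and broken here? Look at N7-C8 and C2-C8 in the reaction as drawn: `C=[C:8]1[CH-:2][N@@+:7]1(C)N>>C=[C:8]=[CH:2][N:7](C)N`. The bonds that change in this step: a carbon-nitrogen bond breaks and a carbon-carbon single bond becomes a double bond; the members of its class, steps that start from one molecule, drawn from a public data set and recomputed here, share this pattern. Membership goes by the changing bonds and by which of them share an atom, not by what else the molecule bears; the largest member has 10 non-hydrogen atoms.

Now take your molecule apart. What is the reactant? It is a ring of three atoms, N7, C2 and C8, and you can go through them by what each one carries. N7 is the ring nitrogen: it has a formal positive charge, and besides its two ring bonds it bears a methyl group and an amino group. C2 is a ring carbon with one hydrogen and a formal negative charge. C8 is the third ring atom: it carries no hydrogen, and a methylene group stands on it through an exocyclic double bond. Where do the two formal charges lie? On N7 and C2, which are bonded to each other, and they cancel over the whole molecule. Now, which atom do the changing bonds share? They share C8. N7-C8 breaks, and the ring opens. C2-C8 rises to a double bond. What do you have at the end? A neutral allene: C8 bears two double bonds, C2 bears one hydrogen and N7, and N7 carries no formal charge.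

Both barriers count from the minimum at the reactant end of the path, at B3LYP-D3(BJ)/def2-SVP in the gas phase, with geometries and harmonic frequencies of that level; in this class one molecule passes through the saddle point. Vibrations keep half a quantum each even at absolute zero: the zero-point energy; its change on the way to the saddle point goes into the barrier. A correction of -1.6 kcal/mol leads from this step's barrier of 7.3 kcal/mol in electronic energy to 5.7 kcal/mol with zero-point energy. In the 74 steps counted for this class the median correction is -1.1 kcal/mol, four in five from -1.4 kcal/mol to -0.7 kcal/mol; this step's correction lies under that range. Taking 1.1 kcal/mol off the electronic barrier of each of these steps gave the one with zero-point energy to within 0.4 kcal/mol in at least four cases in five: the margin to keep. What the median correction gives here, 6.2 kcal/mol, misses the computed 5.7 kcal/mol by 0.5 kcal/mol: outside the margin.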